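Two bonds have to be made in `c1ccc([C:4]#[N+:2][CH2-:1])cc1.C1[CH:8]=[CH:3]1>>c1ccc([C:4]2=[N:2][CH2:1][C@@H:3]3C[C@H:8]23)cc1`, C4-C8 and C1-C3, and no bond has to be broken outright. The left side shows two molecules. The nitrile ylide `[CH2-:1][N+:2]#[C:4]c1ccccc1` carries a phenyl ring on C4. C4 is joined by a triple bond to N2, which bears the formal positive charge, and N2 is joined by a single bond to C1, a methylene end with the formal negative charge. The chain of C4, N2 and C1 thus offers two carbon ends, one on each side of the nitrogen. Its partner, cyclopropene `[CH:3]1=[CH:8]C1`, is a three-membered ring of C3, C8 and one methylene carbon, and the double bond of that ring lies between C3 and C8. As drawn, C3 and C8 carry the same substituents: each bears one hydrogen and is joined to the ring methylene carbon. Whichever alkene carbon takes which end of the ylide, the constitution of the product is the same.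

In the same step C4-C8 forms at the carbon that bears the phenyl ring, C1-C3 forms at the methylene end, and C8-C3 drops to a single bond. The carbon-nitrogen triple bond of the ylide stands as a carbon-nitrogen double bond in the product `c1ccc([C:4]2=[N:2][CH2:1][C@@H:3]3C[C@H:8]23)cc1`, and both formal charges are gone. The atoms C4, N2, C1, C3 and C8 now make up a five-membered ring, which shares C3 and C8 with the three-membered ring. The phenyl ring remains on C4, and C3 and C8 are drawn as stereocentres.

Each number in a solvent rests on single points at the gas-phase geometries, in electronic energy at B3LYP-D3(BJ)/def2-SVP, and is set against the gas phase; the barrier is counted from the complex of the two partners; up to 0.5 kcal/mol counts as about the same. For the joining of the ylide and cyclopropene the calculation finds a barrier of 2.9 kcal/mol in the gas phase. With the conductor-like model, acetonitrile raises the barrier by 0.5 kcal/mol; toluene raises it by 0.3 kcal/mol: both count as about the same as in the gas phase. With SMD, acetonitrile raises the barrier by 0.8 kcal/mol; toluene raises it by 0.6 kcal/mol. For each solvent the two continuum models, the conductor-like one and SMD, give barriers within 0.5 kcal/mol of each other. Charges are IAO charges. The labelled atoms are C1, the methylene end of the ylide, N2, its nitrogen, C4, the carbon bearing the phenyl ring, and C3 and C8, the doubly bonded carbons of cyclopropene; at them C4-C8 and C1-C3 form and C8-C3 drops to a single bond. At the transition state the labelled atoms bear about as much charge, signs aside, as at the reactant end of the path. Take 100 steps computed alike whose labelled atoms bear about as much charge, signs aside, at the transition state: acetonitrile in the conductor-like model lowers the barrier in 51 of them, leaves it about the same in 33 and raises it in 16; this step is among the 33 with about the same barrier; in SMD acetonitrile raises this step's barrier.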